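`CC[N-:8]/[N+:2](C)=[N:6]/C.FC[C:7]#[CH:5]>>CC[N:8]1[N:2](C)[N:6](C)[C:7](CF)=[CH:5]1`

`CC(=O)[N-:8]/[N+:2](C)=[N:6]/C.FC[C:7]#[CH:5]>>CC(=O)[N:8]1[N:2](C)[N:6](C)[C:7](CF)=[CH:5]1`

One class holds both reactions shown: taken from left to right as drawn, either one is a 1,3-dipolar cycloaddition of an azimine to an alkyne.

What stays the same in both: the alkyne on the left-hand side, with its terminal carbon C5 and with C7 carrying a fluoromethyl group, and the azimine chain N8-N2-N6, with one methyl group on N2 and another on N6. As drawn, that chain has a positive formal charge on N2, a negative formal charge on N8, and a double bond between N2 and N6. The right-hand side of each reaction is a single molecule built around a ring of five atoms: N8, N2, N6, C7, C5. Two bonds are new there, N6-C7 and N8-C5. N6-N2 drops to a single bond. C7-C5 is a triple bond on the left and a double bond on the right. The formal charges on N2 and N8 are gone on the right. Nothing breaks outright: every pair of atoms joined on the left is still joined on the right. The one group that changes is the one on N8: ethyl in the ethyl member, acetyl in the acetyl member. N8 is itself an atom whose bonds change. On the left-hand side the group sits directly on this negative end of the chain, and on the right-hand side directly on ring atom N8, which is bonded to N2 and C5. The atom attached to N8 is a methylene carbon in the ethyl member and the carbonyl carbon in the acetyl member.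

The same structures, those optimised at B3LYP-D3(BJ)/def2-SVP, are used at both levels; a reaction energy is, for both members, the difference between the separate, relaxed molecules of the two sides, left-hand side subtracted from right-hand side; lower means further towards the negative; at 1.0 kcal/mol or less apart, two reaction energies are too close to call; gas phase and electronic energy are common to the four reaction energies.

At M06-2X/def2-TZVP the reaction energy of the ethyl member is -54.2 kcal/mol and that of the acetyl member -64.6 kcal/mol: the acetyl member is lower in reaction energy by 10.4 kcal/mol.

At ωB97M-V/def2-TZVP the ethyl member shows a reaction energy of -56.4 kcal/mol, the acetyl member one of -67.2 kcal/mol: the acetyl member is lower in reaction energy by 10.8 kcal/mol.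

On paper, the acetyl member's reaction forwards and the ethyl member's backwards add up to an exchange, whose energy is the acetyl member's reaction energy less the ethyl member's.

On going from M06-2X/def2-TZVP to ωB97M-V/def2-TZVP the reaction energy of the ethyl member shifts by -2.2 kcal/mol, the one of the acetyl member by -2.6 kcal/mol; the difference reads -10.4 kcal/mol at M06-2X/def2-TZVP and -10.8 kcal/mol at ωB97M-V/def2-TZVP and so changes by 0.4 kcal/mol.

In this class, where 590 pairs of 390 reactions are counted, one reaction energy shifts by 2.8 kcal/mol and a pair's difference by 0.3 kcal/mol (median sizes); in eight pairs out of ten the difference changes by 0.7 kcal/mol at most; for the 488 pairs that can be ranked at M06-2X/def2-TZVP, the ranking at ωB97M-V/def2-TZVP is the same in 459, reversed in none and too close to call in 29; this pair is one of the pairs counted for the class.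

On a further pair from this class, no correction is applied: the difference at M06-2X/def2-TZVP is taken over at ωB97M-V/def2-TZVP, and eight times out of ten that misses by 0.7 kcal/mol or less; the ranking is kept in 459 of 488 ranked pairs; a difference changes by 0.3 kcal/mol in the median, a reaction energy on its own shifts by 2.8 kcal/mol: at least twice as much; the accuracy of either level is not what these counts test.

Held against that rule, this pair's difference changes by 0.4 kcal/mol, within the rule's 0.7 kcal/mol; the acetyl member stays the lower member, at M06-2X/def2-TZVP and at ωB97M-V/def2-TZVP.

How often such an estimate holds was counted on some computed cases of the class; for further cases it may hold less often.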